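At the reactant end of the path there are two separate molecules. One is the nitrile oxide `CC(=O)C#[N+][O-]`: a carbon, a nitrogen and an oxygen in a row, with the carbon carrying an acetyl group. The other is the imine `C=NCC#N`, whose carbon-nitrogen double bond has a methylene end and whose nitrogen carries a cyanomethyl group. A synthetic chemist looks at what has to connect to what, and the labelled scheme shows it: `CC(=O)[C:8]#[N+:7][O-:5].N#CC[N:4]=[CH2:2]>>CC(=O)[C:8]1=[N:7][O:5][CH2:2][N:4]1CC#N`. The step drawn here, read from left to right, is a 1,3-dipolar cycloaddition of a nitrile oxide to an imine.

Start with the labels. In the nitrile oxide, C8 bears the acetyl group and is triple-bonded to N7, which carries the positive charge; N7 is joined to O5, which carries the negative charge. In the imine, N4 bears the cyanomethyl group and is double-bonded to C2, the methylene carbon. Two bonds form: C8-N4 and O5-C2. N4-C2 drops to a single bond, and C8-N7 is drawn as a double bond on the product side. The product `CC(=O)[C:8]1=[N:7][O:5][CH2:2][N:4]1CC#N` carries no formal charges, and its ring has five atoms: C8, N7, O5, C2 and N4. The acetyl group stays on C8 and the cyanomethyl group stays on N4.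

Now for the path, and for how its numbers are counted. The level is B3LYP-D3(BJ)/def2-SVP in the gas phase and the energies are given in electronic energy, unless something else is named; a barrier is counted from the complex of the two partners. Bond orders are Wiberg bond orders in the IAO basis.

Take the two pairs of atoms that are to join, C8 with N4 and O5 with C2: 2% into the stretch of the path in which the bonds change, the electronic energy at B3LYP-D3(BJ)/def2-SVP in the gas phase stands at 9.3 kcal/mol above the complex of the two partners; C8-N4 is 2.35 Å long (bond order 0.09), O5-C2 is 2.91 Å long (0.04). Where does the transition state lie? The transition state lies at 21% of the stretch of the path in which the bonds change. How high is the climb to it? The calculation gives a barrier in electronic energy above the complex of the two partners at B3LYP-D3(BJ)/def2-SVP in the gas phase that comes to 12.9 kcal/mol, and beside it stands a barrier in electronic energy above the complex of the two partners at ωB97M-V/def2-TZVP//B3LYP-D3(BJ)/def2-SVP in the gas phase that comes to 15.1 kcal/mol.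

Which of the two new bonds has come further at that saddle point? C8-N4 is further along than O5-C2 at the transition state. Do the two new bonds change together or one after the other? Along the path C8-N4 changes before O5-C2. Where along the way is each of them halfway through its change? C8-N4 is half changed at 31% of the stretch of the path in which the bonds change, and O5-C2 is half changed at 74% of that stretch. The path runs in two stages through a single transition state, with no minimum between them.

Now O5-C2 is the bond to look at, beside C8-N4: 76% into the stretch of the path in which the bonds change, the electronic energy at B3LYP-D3(BJ)/def2-SVP in the gas phase stands at 14.4 kcal/mol below the complex of the two partners; C8-N4 is 1.43 Å long (bond order 0.98), O5-C2 is 1.98 Å long (0.51). At 76% of that stretch the path is not yet at its end: the energy there lies 21.1 kcal/mol above the minimum at the product end of the path. The calculation finds a -35.5 kcal/mol reaction energy in electronic energy between the minima at the two ends of the path at B3LYP-D3(BJ)/def2-SVP in the gas phase.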